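Here on the board stands `CC(=O)N(C)[C@H]1C[C@H:5]2[CH:2]=[N:6][C@@H:8]1[N:1]=[N:4]2>>CC(=O)N(C)[C@H]1C[CH:5]=[CH:2][N:6]=[CH:8]1.[N:4]#[N:1]`, and the first thing the forecaster pictured on seeing it was a bridge of two nitrogen atoms that should leave as dinitrogen. The step drawn here, read from left to right, is a retro-Diels-Alder loss of dinitrogen from the bicyclic adduct of an azine and an alkene.

Let us read the drawing with care. A six-membered ring carries the nitrogen bridge across C5 and C8, with N4 on C5 and N1 on C8. C5 is joined to C2 and to a methylene carbon. C8 is joined to N6 and to the carbon bearing the acetamide group. C2 and N6 share a double bond in the ring. The second ring through the bridge, made of C5, C2, N6, C8, N1 and N4, also has six atoms. Two bonds break, C5-N4 and N1-C8. N4-N1 rises to a triple bond, C5-C2 rises to a double bond, C8-N6 rises to a double bond, and N6-C2 drops to a single bond. On the product side the ring keeps its six atoms, with the acetamide group on its carbon, beside a free dinitrogen.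

The forecaster reasoned that a conjugated ring and the very stable dinitrogen should make the reaction strongly downhill. The forecaster inferred that the transition state should come early. The forecaster argued that conjugation growing across C5, C2, N6 and C8 should lower the barrier below that of a saturated bicyclic azo compound, and it guessed a figure for the climb. The forecaster judged the two breaking bonds to be unequal. It reasoned that the lone pair of N6 could feed the empty orbital developing at C8 (a mistake, as this lone pair lies in the plane of the imine, poorly aligned with that orbital), and that N1-C8 should therefore be the longer bond. It mistook C5, which is bonded to the imine carbon C2, for a plain alkyl bridgehead, so that C5-N4 should be the shorter of the two. The forecaster guessed a distance for each bond on those lines.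

Now we wipe the forecast from the board and take the calculation one quantity at a time, beginning with the energies. Unless the sentence names something else, read every energy as free energy (harmonic, 1 M) at ωB97M-V/def2-TZVP on geometries from B3LYP-D3(BJ)/def2-SVP in the gas phase and every barrier as measured from the reactant at its lowest located minimum. Across the whole step the calculation gives a -48.0 kcal/mol reaction energy at ωB97M-V/def2-TZVP//B3LYP-D3(BJ)/def2-SVP in the gas phase, in free energy (harmonic, 1 M), between the separate, relaxed molecules of the two sides. Next we ask how high the saddle point stands. In the calculation, on the geometries optimised at B3LYP-D3(BJ)/def2-SVP, the saddle point's and those of the minima on both sides, the barrier in free energy (harmonic, 1 M) above the reactant at its lowest located minimum in the gas phase comes to 5.0 kcal/mol at B3LYP-D3(BJ)/def2-SVP, 3.6 kcal/mol at B3LYP-D3(BJ)/def2-TZVP, 6.8 kcal/mol at M06-2X/def2-TZVP, 9.7 kcal/mol at ωB97X-D/def2-SVP and 8.1 kcal/mol at ωB97M-V/def2-TZVP. The blind forecast of 22.0 kcal/mol for the barrier in free energy (harmonic, 1 M) above the reactant at its lowest located minimum at ωB97M-V/def2-TZVP//B3LYP-D3(BJ)/def2-SVP in the gas phase turned out 13.9 kcal/mol too high.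

We go on to the geometry of the saddle point and take the breaking bonds one by one. Our optimised reactant has C5-N4 measuring 1.52 Å at the reactant end of the path, and the saddle point has C5-N4 measuring 1.87 Å at the transition state. The forecast of 2.05 Å for C5-N4 turned out 0.18 Å too long. The other bridgehead bond starts from N1-C8 measuring 1.51 Å at the reactant end of the path and reaches N1-C8 measuring 1.77 Å at the transition state. The forecast of 2.20 Å for N1-C8 turned out 0.43 Å too long. Setting the two distances side by side on the board, N1-C8 at the transition state, 1.77 Å, is shorter than C5-N4, 1.87 Å. The forecast that N1-C8 would be the longer bond does not hold.

Distances are one view of these bonds, and bond orders are the other. Bond orders are Wiberg bond orders in the IAO basis and charges are IAO charges, at B3LYP-D3(BJ)/def2-SVP. For the two breaking bonds, the bond order of C5-N4 at the transition state, 0.55, is smaller than that of N1-C8, 0.61. Around the ring the saddle point carries a bond order of 1.26 for C5-C2 at the transition state, a bond order of 1.26 for C8-N6 and a bond order of 1.57 for N6-C2. In the departing pair we read a bond order of 2.33 for N4-N1.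

What does the path look like as a whole? The saddle point carries a synchronicity of 0.92 at the transition state, and the path runs in one stage. How far have the breaking bonds come at that point? C5-N4 has made 41% of its change in bond order at the transition state, and N1-C8 has made 35% of its change in bond order. On average the two breaking bonds stand at 38% of their change in bond order. The blind forecast that the transition state would be early holds: the transition state is early.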